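Which bonds does the step `[CH:5]#[N+:4][NH-:2].CC(C)(C)OC(=O)[CH:8]=[CH2:1]>>CC(C)(C)OC(=O)[C@@H:8]1[NH:2][N:4]=[CH:5][CH2:1]1` make and change, and how does this step stand within its class?

The step drawn here, read from left to right, is a 1,3-dipolar cycloaddition of a nitrile imine to an alkene.

Two new bonds have to be made, C5-C1 and N2-C8, and no connection between atoms is gone. The triple bond C5-N4 becomes a double bond, and the double bond C1-C8 drops to a single bond. Two molecules stand on the left. One, `[CH:5]#[N+:4][NH-:2]`, is a chain of three heavy atoms: C5 carries one hydrogen and is joined to N4, which bears the positive formal charge, and N4 is joined to N2, which carries one hydrogen and the negative formal charge. The other, `[CH2:1]=[CH:8]C(=O)OC(C)(C)C`, is an alkene with a tert-butyl ester group: C1 is a methylene end, and C8 carries one hydrogen and the ester group. One molecule without formal charges stands on the right, `CC(C)(C)OC(=O)[C@H:8]1[CH2:1][CH:5]=[N:4][NH:2]1`, with a ring of five atoms in the sequence C8, N2, N4, C5, C1. In that ring, C8 is a stereocentre bearing one hydrogen and the ester group, N2 and C5 each carry one hydrogen, and C1 carries two.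

A reaction energy is the difference between the separate, relaxed molecules of the two sides; the geometries come from B3LYP-D3(BJ)/def2-SVP and stay the same at both levels; all energies are electronic energies in the gas phase.

The reaction energy of this step is -63.1 kcal/mol at B3LYP-D3(BJ)/def2-SVP, -57.0 kcal/mol at B3LYP-D3(BJ)/def2-TZVP: a shift of +6.1 kcal/mol.

In this class, with 323 steps counted, the shift has a median of +6.8 kcal/mol, eight of ten from +5.8 kcal/mol to +9.1 kcal/mol; this step, one of those counted, lies inside that span.

On a further step of the class, the class's rule gives its reaction energy at B3LYP-D3(BJ)/def2-TZVP as the one at B3LYP-D3(BJ)/def2-SVP plus 6.8 kcal/mol, with a margin of 2.3 kcal/mol (how far the span above reaches from its median); such a margin covers the move from one level to the other and says nothing of the error left at the second.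

Worked on this step, -63.1 kcal/mol plus 6.8 kcal/mol makes -56.3 kcal/mol; the calculation at B3LYP-D3(BJ)/def2-TZVP has -57.0 kcal/mol; the difference, 0.7 kcal/mol, is inside the margin. B3LYP-D3(BJ)/def2-TZVP puts this step's reaction energy too high: on the same geometries ωB97M-V/def2-TZVP gives -68.4 kcal/mol.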